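Which bonds does the step `C=CC[N+:8](=[CH2:9])[O-:3].C/[CH:1]=[CH:2]/CO>>C=CC[N:8]1[CH2:9][C@@H:2](CO)[C@H:1](C)[O:3]1` make and break, what sits at its reacting atoms, and how does this step stand within its class?

The step drawn here, read from left to right, is a 1,3-dipolar cycloaddition of a nitrone to an alkene.

Two bonds have to be made, C9-C2 and O3-C1, and each joins an atom of one molecule to an atom of the other. No bond has to be broken outright: every pair of atoms bonded on the left stays bonded on the right, while C9-N8 drops to a single bond and C2-C1 drops to a single bond. The left side holds two molecules. The nitrone carries a positive formal charge on N8 and a negative one on O3; N8 also bears an allyl group, and C9 is a methylene end with two hydrogens. The other molecule is a trans-disubstituted alkene: C1 bears a methyl group and one hydrogen, and C2 bears a hydroxymethyl group and one hydrogen. The right side holds one neutral molecule with a ring of five atoms, running N8, C9, C2, C1, O3 and closing back to N8. Its ring atoms C1 and C2 are stereocentres, each with the configuration drawn.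

The geometries come from B3LYP-D3(BJ)/def2-SVP and stay the same at both levels; the comparison is of electronic energies in the gas phase; by reaction energy is meant the difference between the separate, relaxed molecules of the two sides. This step's reaction energy reads -36.4 kcal/mol at B3LYP-D3(BJ)/def2-SVP and -38.9 kcal/mol at ωB97M-V/def2-TZVP: a shift of -2.5 kcal/mol. For this class (482 counted steps), the same change of level shifts the reaction energy by -3.8 kcal/mol in the median, by -6.0 kcal/mol to -2.4 kcal/mol in eight of ten; this step is among those counted and lies inside that span. As to a further step of the class, its reaction energy at B3LYP-D3(BJ)/def2-SVP less 3.8 kcal/mol stands for the one at ωB97M-V/def2-TZVP, allowing 2.2 kcal/mol, as far as that span reaches from the median; what the margin covers is the shift's spread among the counted steps, not the error of either level. Applied to this step, the rule turns -36.4 kcal/mol into -40.2 kcal/mol (less 3.8 kcal/mol); the calculation at ωB97M-V/def2-TZVP has -38.9 kcal/mol, 1.3 kcal/mol away, inside the margin.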